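What can be read off the drawing before any number is asked for? The reactant `[H]/N=[c:2]1\[cH:6][cH:5][c:9]1=O` is a ring of four carbons. C2 bears an exocyclic imine nitrogen with its hydrogen, C9 bears an exocyclic carbonyl oxygen, and C5 and C6 each carry one hydrogen. The product `N=[C:2]=[CH:6][CH:5]=[C:9]=O` is an open chain with the nitrogen at one end and the oxygen at the other. One bond of the ring has to go: C9-C2 breaks. The four reacting atoms make up the ring itself, and the transition state keeps that ring of four atoms.

What would one expect from this alone? The forecaster reasoned that only one bond has to break and that the turning of the imine and carbonyl groups is coupled to it, so it expected a single event with no intermediate. The forecaster argued that the bond must stretch a good deal while the end groups rotate, and that the new bonding of the chain would develop only afterwards. Its guess for the position of the transition state was central. For the height, the forecaster judged that the barrier should be one characteristic of four-membered ring openings.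

Now the path has to be followed, and two conventions must be fixed. On the energies: what follows is electronic energy at B3LYP-D3(BJ)/def2-SVP in the gas phase wherever nothing else is named, with each barrier counted from the minimum at the reactant end of the path. On the bonding: by bond order is meant the Wiberg bond order in the IAO basis, by charge the IAO charge.

Where do C9 and C2 stand near the reactant end, and what has been paid there? The calculation gives this answer: 6% into the stretch of the path in which the bonds change, the electronic energy at B3LYP-D3(BJ)/def2-SVP in the gas phase stands at 6.4 kcal/mol above the minimum at the reactant end of the path; C9-C2 is 1.67 Å long (bond order 0.83).

The next thing to know is where the top of the profile lies on the same scale. According to the calculation, the transition state comes at 62% of the stretch of the path in which the bonds change. On that position: the blind forecast that the transition state would be central does not hold: judged by how far the bond changes have come, the transition state is late.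

How high is the top? The calculation finds a 32.7 kcal/mol barrier in electronic energy above the minimum at the reactant end of the path at B3LYP-D3(BJ)/def2-SVP in the gas phase. A sceptic asks whether a second method on the same geometry tells something else, and there the calculation finds a 36.1 kcal/mol barrier in electronic energy above the minimum at the reactant end of the path at ωB97M-V/def2-TZVP//B3LYP-D3(BJ)/def2-SVP in the gas phase. On the height: the blind forecast of 32.0 kcal/mol for the barrier in electronic energy above the minimum at the reactant end of the path at B3LYP-D3(BJ)/def2-SVP in the gas phase came out 0.7 kcal/mol too low, which counts as a hit.

What remains between C9 and C2 near the product end, and where does the energy stand there? In the calculation, 95% into the stretch of the path in which the bonds change, the electronic energy at B3LYP-D3(BJ)/def2-SVP in the gas phase stands at 19.9 kcal/mol above the minimum at the reactant end of the path; C9-C2 is 2.36 Å long (bond order 0.10).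

One question is left: does the profile hold anything besides this one passage over the top? On the shape of the path: the blind forecast that the path would run in one stage holds: the path has a single stage.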